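The forecaster pictured a dipolar cycloaddition: the nitrogen chain of one molecule would add across the carbon-carbon double bond of the other and close a five-membered ring. Partner A is `C/[N:5]=[N+:7](\C)[N-:3]C(C)=O`, which bears N3, N5 and N7, and partner B is `[CH2:9]=[CH:2]OC`, which bears C2 and C9. In partner A, N3 and N5 are both bonded to the central N7. N3 carries the acetyl group and the formal negative charge, N7 carries a methyl group and the formal positive charge, and N5 carries the other methyl group and is joined to N7 by a double bond as drawn. In partner B, C2 carries the methoxy group and is joined by a double bond to C9, the methylene end. Two new bonds form, N5-C2 and N3-C9. N5-N7 drops to a single bond and C2-C9 drops to a single bond. The drawn product holds a five-membered ring of three nitrogens and two carbons, with no formal charges left.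

The forecaster assumed that both new bonds would form in one concerted passage. It thought the methoxy group would donate into the double bond. It inferred that C9 would be the nucleophilic carbon, and that C2 could bear positive charge. The forecaster argued that the cationic central nitrogen would leave the termini of partner A electron-poor. It reasoned that the acetyl group should pull density away from N3 and make that nitrogen a good acceptor, a premise that probably mistakes the electrophilic end, which is more likely N5 because the acetyl group stabilises the negative charge on N3. On that premise the forecaster expected electron flow to run mainly from C9 into N3. It concluded that the step should be clearly asynchronous, with N3-C9 running ahead of N5-C2. From this it expected N5-C2 to be clearly the longer of the two contacts at the transition state, with the methoxy oxygen supporting the partial positive charge at C2. The forecaster reasoned that the oxygen-bearing carbon C2 would pair with the methylated nitrogen N5, which on the same probably mistaken premise it took to be less electrophilic, and it judged that this pairing should push the barrier up. The forecaster pictured a transition state of central character, with the ring still open.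

How high is the barrier? What follows is electronic energy at ωB97M-V/def2-TZVP on geometries from B3LYP-D3(BJ)/def2-SVP in the gas phase wherever nothing else is named, with each barrier counted from the separated molecules. The path runs in one stage, through the exo transition state. The climb to that saddle point comes out as a barrier in electronic energy above the separated molecules at ωB97M-V/def2-TZVP//B3LYP-D3(BJ)/def2-SVP in the gas phase that comes to 15.8 kcal/mol. The blind forecast of 19.0 kcal/mol for the barrier in electronic energy above the separated molecules at ωB97M-V/def2-TZVP//B3LYP-D3(BJ)/def2-SVP in the gas phase was 3.2 kcal/mol too high. The reaction as a whole carries a -47.2 kcal/mol reaction energy in electronic energy between the separate, relaxed molecules of the two sides at ωB97M-V/def2-TZVP//B3LYP-D3(BJ)/def2-SVP in the gas phase.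

How far apart are the reacting atoms at the saddle point? The optimised structure has N5-C2 at 2.08 Å at the transition state. The forecast of 2.50 Å for N5-C2 was 0.42 Å too long. The other contact stands at N3-C9 at 2.13 Å. The forecast of 2.10 Å for N3-C9 was 0.03 Å too short, which counts as a hit. These distances stand beside N5-C2 at 1.45 Å at the product end of the path and N3-C9 at 1.46 Å.

What do the frontier orbitals of the two molecules look like? Partner A has the HOMO of partner A at -6.4 eV at B3LYP-D3(BJ)/def2-SVP and the LUMO of partner A at -2.1 eV at B3LYP-D3(BJ)/def2-SVP. Partner B has the HOMO of partner B at -6.3 eV at B3LYP-D3(BJ)/def2-SVP and the LUMO of partner B at 0.9 eV at B3LYP-D3(BJ)/def2-SVP. Across the pair, the gap from the HOMO of partner B to the LUMO of partner A at B3LYP-D3(BJ)/def2-SVP, 4.2 eV, is smaller than the gap from the HOMO of partner A to the LUMO of partner B at B3LYP-D3(BJ)/def2-SVP, 7.3 eV.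

Which way does charge move between the molecules? By bond order is meant the Wiberg bond order in the IAO basis, by charge the IAO charge, at B3LYP-D3(BJ)/def2-SVP. In the computed structure, partner B has given up 0.09 e of charge at the transition state, and partner A has taken up 0.09 e of charge at the transition state. On the acetyl-bearing side, the path starts from N3 with a charge of -0.35 e at the reactant end of the path and reaches N3 with a charge of -0.24 e at the transition state. The carbon opposite starts from C9 with a charge of -0.42 e at the reactant end of the path and reaches C9 with a charge of -0.30 e at the transition state. On the methoxy-bearing side, the path takes the nitrogen from N5 with a charge of -0.18 e at the reactant end of the path to N5 with a charge of -0.21 e at the transition state. The carbon there goes from C2 with a charge of 0.07 e at the reactant end of the path to C2 with a charge of 0.08 e at the transition state.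

How far have the bonds come at the saddle point? The new contacts carry an N5-C2 bond order of 0.39 and an N3-C9 bond order of 0.36. The two bonds drawn double in the partners stand at an N5-N7 bond order of 1.29 and a C2-C9 bond order of 1.42. N5-C2 stands at 39% of its change in bond order, and N3-C9 stands at 37% of its change in bond order. The step is closer to synchronous than the forecaster guessed, without the clear lead it expected for N3-C9. The two forming bonds have made 38% of their change in bond order on average. The blind forecast that the transition state would be central does not hold: the transition state is early.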